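What can be read off the drawing before any energy is asked for? The reactant `CC(C)C/[CH:8]=[CH:5]\[O:9][CH2:3]/[CH:4]=[CH:1]/C` is an ether. On one side of O9 sits a vinyl unit, C5 and C8, and C8 carries an isobutyl group. On the other side sits an allyl unit, C3, C4 and C1, and C1 carries a methyl group. In the product `CC(C)C[C@@H:8]([C@H:1](C)[CH:4]=[CH2:3])[CH:5]=[O:9]` the atoms are joined differently. The bond C8-C1 forms and the bond O9-C3 breaks. C5-O9 rises to a double bond and so does C3-C4. C8-C5 drops to a single bond and so does C4-C1. The reacting atoms form a ring of six atoms at the transition state, and its shape is a boat.

What would one say from the structures alone? The forecaster reasoned that a carbonyl double bond would be gained in exchange for weaker bonding, so the step should release energy. It expected the substituents to change that release only slightly. For the climb, the forecaster assumed a typical chair value for an alkyl-substituted enol ether. It reasoned that the boat should cost extra, because the two substituted ends would come close across the forming bond.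

Which convention do the energies use? Throughout, the level is ωB97M-V/def2-TZVP//B3LYP-D3(BJ)/def2-SVP in the gas phase and the energies are given in electronic energy, unless something else is named; a barrier is counted from the reactant at its lowest located minimum. For the saddle point the calculation gives a barrier of 36.9 kcal/mol in electronic energy above the reactant at its lowest located minimum at ωB97M-V/def2-TZVP//B3LYP-D3(BJ)/def2-SVP in the gas phase. On the height of the climb, the blind forecast of 33.0 kcal/mol for the barrier in electronic energy above the reactant at its lowest located minimum at ωB97M-V/def2-TZVP//B3LYP-D3(BJ)/def2-SVP in the gas phase lies 3.9 kcal/mol under the calculated value. The blind forecast of -18.0 kcal/mol for the reaction energy in electronic energy between the separate, relaxed molecules of the two sides at ωB97M-V/def2-TZVP//B3LYP-D3(BJ)/def2-SVP in the gas phase lies 4.2 kcal/mol under the calculated value.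

What happens when the kind of energy is changed? With vibrations at their lowest level included, going from electronic energy to electronic energy with zero-point energy at B3LYP-D3(BJ)/def2-SVP in the gas phase lowers the barrier, counted from the reactant at its lowest located minimum, by 1.7 kcal/mol. Next, going from electronic energy to enthalpy at B3LYP-D3(BJ)/def2-SVP in the gas phase lowers the barrier, counted from the reactant at its lowest located minimum, by 2.0 kcal/mol. For the harmonic free energy, going from electronic energy to free energy (harmonic, 1 atm) at B3LYP-D3(BJ)/def2-SVP in the gas phase moves the barrier, counted from the reactant at its lowest located minimum, by 0.2 kcal/mol, which counts as about the same. With the low modes treated differently, the optimised structures yield a barrier of 36.1 kcal/mol in free energy (low modes after Grimme, 1 atm) above the reactant at its lowest located minimum at ωB97M-V/def2-TZVP//B3LYP-D3(BJ)/def2-SVP in the gas phase. A standard state fixes the concentration or pressure at which every species is taken when a free energy is quoted. At the molar standard state the same saddle point has a barrier of 37.1 kcal/mol in free energy (harmonic, 1 M) above the reactant at its lowest located minimum at ωB97M-V/def2-TZVP//B3LYP-D3(BJ)/def2-SVP in the gas phase.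

Which other starting point is there to ask about? Following the path back from the saddle point, one finds a barrier of 36.9 kcal/mol in electronic energy above the minimum at the reactant end of the path at ωB97M-V/def2-TZVP//B3LYP-D3(BJ)/def2-SVP in the gas phase.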